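`c1coc([C:7]2([N+:9](=[O:2])[O-:3])CCCCC[CH2:6]2)c1>>[O:2]=[N:9][OH:3].c1coc([C:7]2=[CH:6]CCCCC2)c1`

`COC[C:7]1([N+:9](=[O:2])[O-:3])CCCCC[CH2:6]1>>COC[C:7]1=[CH:6]CCCCC1.[N:9](=[O:2])[OH:3]`

Each of the two reactions drawn here, read from left to right, is a five-centre loss of nitrous acid from a nitroalkane.

Both reactions keep the same core: a seven-membered carbon ring in which one ring carbon carries a nitro group and a second substituent. That ring carbon is C7. The nitrogen on it is N9, which bears the oxygens O2 and O3. The ring carbon beside it is C6, a methylene, and one of its two hydrogens is named H6. The 2-furyl member and the methoxymethyl member react at these same atoms. H6 passes from C6 to O3, so H6-O3 forms and H6-C6 breaks. C7-N9 breaks in the same step, and C6-C7 rises to a double bond.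

The one thing changed is the second substituent on C7. The 2-furyl member has a furan ring there: five ring atoms, one of them oxygen, attached through the carbon beside that oxygen. The methoxymethyl member has an open chain there: a methylene attached to C7, carrying a methoxy group. In each member this group stands directly on C7, a reacting atom. None of the group's own atoms carries a label, and its bonds stay as drawn. Each reaction gives two molecules: nitrous acid, built from H6, O3, N9 and O2, and a ring alkene with the varied group still on C7.

Two barriers that lie 1.0 kcal/mol or less apart count as too close to call; no structure is optimised anew in the solvent model: the geometries are the gas-phase ones; the two barriers have the same kind of zero: the reactant at its lowest located minimum; every barrier below is an electronic energy at B3LYP-D3(BJ)/def2-SVP.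

The 2-furyl member comes to a barrier of 32.2 kcal/mol in the gas phase, the methoxymethyl member to one of 44.4 kcal/mol, a gap of 12.2 kcal/mol with the 2-furyl member as the lower.

For the 2-furyl member the barrier in a conductor-like polarizable continuum model of acetonitrile is 30.4 kcal/mol, for the methoxymethyl member it is 43.9 kcal/mol; the 2-furyl member's is the lower by 13.5 kcal/mol.

Going from the gas phase to the conductor-like model of acetonitrile, the barrier of the 2-furyl member moves by -1.8 kcal/mol, that of the methoxymethyl member by -0.5 kcal/mol; the gap, the methoxymethyl member's barrier less the 2-furyl member's, goes from +12.2 kcal/mol to +13.5 kcal/mol: a move of 1.3 kcal/mol.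

With 88 pairs of 93 reactions of this class counted, 0.4 kcal/mol is the median size of a barrier's move and 0.5 kcal/mol that of a gap's; eight of ten gaps move by 1.0 kcal/mol or less; of the 46 pairs with a called gap in the gas phase the order is the same in the conductor-like model of acetonitrile for 40, the other way round for none and too close to call for 6; the class's count takes in this pair too.

With a further pair of the class in view, carry the gap over from the gas phase to the conductor-like model of acetonitrile unchanged and allow 1.0 kcal/mol, which covers eight cases of ten; a barrier's own median move, 0.4 kcal/mol, does not exceed a gap's 0.5 kcal/mol; these numbers are on the change of medium alone, not on how true the continuum model is.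

Here the gap moves by 1.3 kcal/mol, which is beyond the allowance of 1.0 kcal/mol; the pair's order holds: the 2-furyl member has the lower barrier in the gas phase and in the conductor-like model of acetonitrile.

How often such an estimate holds was counted on some computed cases of the class; for further cases it may hold less often.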